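`[F:4][C:2][F:8].CC(C)(C)[C:1]#[C:6]c1ccccc1`

C2 is a carbene carbon that bears two fluorine atoms, F4 and F8, and no other group. The alkyne has two different ends: C1 bears a tert-butyl group, and C6 bears a phenyl ring. The reaction as drawn is `[F:4][C:2][F:8].CC(C)(C)[C:1]#[C:6]c1ccccc1>>CC(C)(C)[C:1]1=[C:6](c2ccccc2)[C@@:2]1([F:4])[F:8]`. As drawn, from left to right, this step is an addition of a singlet carbene to an alkyne (a cyclopropene forms). Two bonds form, C2-C1 and C2-C6. The drawn product holds a three-membered ring. The triple bond of the alkyne is drawn as a double bond in that ring, and the tert-butyl group and the phenyl ring stay on its two ends.

One would expect the lone pairs of F4 and F8 to stabilise the carbene by donating into its empty p orbital. An alkyne should also be a poorer carbene acceptor than an alkene, so the forecaster expected a moderate barrier. The forecaster pictured a tilted carbene, with its empty orbital aimed at one alkyne carbon and its lone pair aimed at the other. The two new bonds would then develop at different rates. The forecaster reasoned that the tert-butyl group would hinder attack at C1. It concluded that C2-C6 would change before C2-C1. A strongly exothermic ring formation should give an early transition state. The forecaster expected one transition state leading straight to the ring, so the path should run in one stage.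

For the path itself, what follows is electronic energy at B3LYP-D3(BJ)/def2-SVP in the gas phase wherever nothing else is named, with each barrier counted from the complex of the two partners. By bond order is meant the Wiberg bond order in the IAO basis, by charge the IAO charge. The distances to read are those from C2 to C1 and C6: 2% into the stretch of the path in which the bonds change, the electronic energy at B3LYP-D3(BJ)/def2-SVP in the gas phase stands at 1.9 kcal/mol above the complex of the two partners; C2-C1 is 2.58 Å long (bond order 0.08), C2-C6 is 2.77 Å long (0.07). Where does the transition state lie? The transition state lies at 32% of the stretch of the path in which the bonds change. The height of this saddle point comes out as a barrier in electronic energy above the complex of the two partners at ωB97M-V/def2-TZVP//B3LYP-D3(BJ)/def2-SVP in the gas phase that comes to 7.6 kcal/mol. Beside it stands a barrier in electronic energy above the complex of the two partners at B3LYP-D3(BJ)/def2-SVP in the gas phase that comes to 4.4 kcal/mol. The blind forecast of 9.0 kcal/mol for the barrier in electronic energy above the complex of the two partners at B3LYP-D3(BJ)/def2-SVP in the gas phase lies 4.6 kcal/mol over the calculated value. For its position, the blind forecast that the transition state would be early holds: the two forming bonds have made 25% of their change in bond order at the transition state, on average: by that measure (under 40% early, over 60% late) it is early; where it lies on the way, in per cent of the stretch, is another measure. The blind forecast that the path would run in one stage holds: the path has a single stage.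

Do the two new bonds change together or one after the other? The forecast that C2-C6 would change before C2-C1 along the path does not hold: along the path C2-C6 lags behind C2-C1. C2-C1 reaches half of its change at 43% of the stretch of the path in which the bonds change, and C2-C6 reaches half of its change at 63% of that stretch. Then, for C2-C1 and C2-C6, 74% into the stretch of the path in which the bonds change, the electronic energy at B3LYP-D3(BJ)/def2-SVP in the gas phase stands at 10.6 kcal/mol below the complex of the two partners; C2-C1 is 1.46 Å long (bond order 0.99), C2-C6 is 2.00 Å long (0.58). At 74% of that stretch the path is not yet at its end: the energy there lies 42.0 kcal/mol above the minimum at the product end of the path. The calculation finds a -52.6 kcal/mol reaction energy in electronic energy between the minima at the two ends of the path at B3LYP-D3(BJ)/def2-SVP in the gas phase.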